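Begin with what the forecaster could see: the drawn structures, the bonds that change, and what was asked. It saw no number of the calculation. Here is the step as you would have met it, with labels on the reacting atoms: `O=C(NCCCc1ccccc1)[C@H]1C[N@+:1]([CH2:5][CH:8]=[CH2:2])([O-:9])C[C@H]1C(=O)NCc1ccc(C(F)(F)F)cc1>>c1(CCCNC(=O)[C@@H]2[C@@H](C[N:1]([O:9][CH2:2][CH:8]=[CH2:5])C2)C(=O)NCc2ccc(C(F)(F)F)cc2)ccccc1`. The reaction is a [2,3]-sigmatropic shift of an N-allyl amine oxide.

You can read a good deal off the drawing. The ring of the reactant has five atoms and bears two amide groups on neighbouring carbons. The ring nitrogen N1 carries a formal positive charge, and O9 carries a formal negative one. N1 also bears the allyl chain C5, C8, C2. Compare the two sides and you see that C2-O9 forms and C5-N1 breaks. C8-C5 becomes double, and C2-C8 becomes a single bond.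

What would you conclude from that alone? The forecaster reasoned that a charge-separated unit becoming a neutral one should give a strong driving force. It expected the bond to the cationic nitrogen to stretch moderately at the saddle point. It expected the new carbon-oxygen bond to be long there.

How high should the barrier be? The forecaster argued that the oxide oxygen should be very reactive in the gas phase and that this should lower the barrier. The forecaster thought that hydrogen donors on the amide groups could reach the oxide oxygen. A contact of that kind in the reactant would stabilise the oxygen and would raise the barrier. The forecaster inferred one barrier and two lengths from that balance.

Now turn to the calculation. Both energies and geometries come from the neural network potential OrbMol v2. For everything below, the measure is gas-phase electronic energy, from the starting minimum.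

So how high is the climb? The computation shows a 26.9 kcal/mol barrier. The blind guess of 18.0 kcal/mol for the barrier came out 8.9 kcal/mol too low. The path started from one initial conformer.

How far have the bonds changed at the saddle point? The Wiberg bond orders are those of GFN2-xTB. The transition state shows C2-O9 with a bond order of 0.48 at the saddle point and C5-N1 with a bond order of 0.37. Between the allyl carbons you find C8-C5 with a bond order of 1.48 and C2-C8 with a bond order of 1.39.

Now for the lengths, and first the bond that breaks. The optimised structures have C5-N1 at 1.50 Å at the reactant end and C5-N1 measuring 1.96 Å in the transition structure. The forecast of 1.95 Å for C5-N1 turned out 0.01 Å too short.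

And the bond that forms? Here you read C2-O9 measuring 1.42 Å at the end of the path and C2-O9 measuring 1.89 Å at the transition state. The guess of 2.15 Å for C2-O9 ended up 0.26 Å too long. The potential approximates ωB97M-V with def2-TZVPD. The energy of the saddle point was lowered by three tenths of a kcal/mol, a shift fitted to DFT on like steps.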